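The diazo compound `CC(=O)[C:1](C)=[N+:2]=[N-:7]` carries two groups on its carbon C1, a methyl group and an acetyl group. C1 has no hydrogen, and it is bonded to N2, which is bonded to the terminal N7. The alkyne `COC(=O)C[C:5]#[CH:3]` has a hydrogen on its terminal carbon C3, while the inner carbon C5 bears a methylene group, and that methylene group carries the ester group. The ester group stands one saturated carbon away from the triple bond.

Each end of the chain C1, N2, N7 can meet either carbon of the triple bond. Two bonds form on either path, and a ring of five atoms closes. On the substituted carbon at carbon path, C1-C5 and N7-C3 form: `CC(=O)[C:1](C)=[N+:2]=[N-:7].COC(=O)C[C:5]#[CH:3]>>COC(=O)C[C:5]1=[CH:3][N:7]=[N:2][C@:1]1(C)C(C)=O`. On the substituted carbon at nitrogen path, C1-C3 and N7-C5 form: `CC(=O)[C:1](C)=[N+:2]=[N-:7].COC(=O)C[C:5]#[CH:3]>>COC(=O)C[C:5]1=[CH:3][C@:1](C)(C(C)=O)[N:2]=[N:7]1`. The ring of the substituted carbon at carbon path has C5 bonded to C1, and that of the substituted carbon at nitrogen path has C5 bonded to N7. Both products hold a double bond between C3 and C5 and another between N2 and N7, and C1-N2 drops to a single bond.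

The forecaster reasoned that C1 would be the nucleophilic end of the dipole and that N7 would be the electrophilic end. It thought that the ester group would act only inductively through the methylene group and that the alkyne would be only weakly polarized. It argued that C3 would be the more accessible and more electron-poor alkyne carbon and that it would carry the larger coefficient for accepting electron density, but this polarity is probably mistaken, as the terminal carbon of such an alkyne is usually the more electron-rich one. The forecaster reasoned that a C1-C5 bond would push the methyl and acetyl groups against the ester-bearing methylene group and that N7 would attach comfortably to C5. The forecaster expected that the substituted carbon at nitrogen path would have the lower barrier.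

Unless something else is named, barriers are counted from the separated molecules and given in electronic energy, in the gas phase, at ωB97M-V/def2-TZVP//B3LYP-D3(BJ)/def2-SVP. As to the barriers, the blind forecast that the substituted carbon at nitrogen path would have the lower barrier does not hold: the barrier in electronic energy above the separated molecules at ωB97M-V/def2-TZVP//B3LYP-D3(BJ)/def2-SVP in the gas phase on the substituted carbon at nitrogen path, 13.7 kcal/mol, and that on the substituted carbon at carbon path, 14.5 kcal/mol, are about the same.

The saddle points of the two paths are the next thing to examine. The bond orders are of Wiberg's kind, in the IAO basis and the charges are IAO charges, at B3LYP-D3(BJ)/def2-SVP. One optimised structure shows 2.20 Å for C1-C3 and 2.26 Å for N7-C5 at the transition state of the substituted carbon at nitrogen path. Its rival shows 2.30 Å for C1-C5 and 2.16 Å for N7-C3 at the transition state of the substituted carbon at carbon path. In both, the reacting atoms form a ring of five atoms, and the carbonyl group on C1 is s-trans. At the transition state of the substituted carbon at carbon path, N7-C3 and C1-C5 are about equally far along. As for position along the path, the transition state is early in both paths. At the diazo carbon, the charge on C1 at the transition state of the substituted carbon at nitrogen path, 0.00 e, and that at the transition state of the substituted carbon at carbon path, -0.02 e, are about the same.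

Set side by side, the barrier in electronic energy above the separated molecules at ωB97M-V/def2-TZVP//B3LYP-D3(BJ)/def2-SVP in the gas phase of the substituted carbon at carbon path and that of the substituted carbon at nitrogen path lie 0.8 kcal/mol apart, which counts as about the same. On this gap, the substituted carbon at nitrogen path and the substituted carbon at carbon path lie too close to name a winner. Turning to the ring products, the reaction energy in electronic energy between the separate, relaxed molecules of the two sides at ωB97M-V/def2-TZVP//B3LYP-D3(BJ)/def2-SVP in the gas phase on the substituted carbon at nitrogen path, -53.0 kcal/mol, and that on the substituted carbon at carbon path, -52.7 kcal/mol, are about the same. Finally, the barrier in electronic energy above the separated molecules at B3LYP-D3(BJ)/def2-SVP in the gas phase on the substituted carbon at nitrogen path, 9.8 kcal/mol, and that on the substituted carbon at carbon path, 9.9 kcal/mol, are about the same.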